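Student: When this nitrone and this alkene react, how do the two molecules join, and how high is the barrier on the way?

Tutor: Let us take it slowly, and begin with the drawing itself: `C=CC[N+:1](=[CH2:5])[O-:7].CCC[CH:9]=[CH2:2]>>C=CC[N:1]1[CH2:5][CH2:2][C@H:9](CCC)[O:7]1`.

Start on the left. N1 bears a positive formal charge, and O7, bonded to it, bears a negative one. N1 also carries a chain of three carbons that ends in its own double bond, and it is joined by a double bond to C5, a methylene end. The double bond of that chain appears unchanged on the right. In the partner, C2 is a methylene end as well, and its neighbour C9 holds the propyl group and one hydrogen.

As drawn, from left to right, this step is a 1,3-dipolar cycloaddition of a nitrone to an alkene.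

Now read the right side of the drawing. Walk round the ring: N1, C5, C2, C9, O7 and back to N1, five atoms in all. So two bonds form, C5-C2 and O7-C9. C5-N1 drops to a single bond, and so does C2-C9. The propyl group stays on C9, which now has O7 as a neighbour in the ring, and the formal charges on N1 and O7 are gone. The transition state computed here is the endo one, with the propyl group as the reference.

Two conventions will help you read the numbers. The setting, unless another is named: electronic energy, B3LYP-D3(BJ)/def2-SVP, the gas phase, with a barrier measured from the complex of the two partners. The bond orders are of Wiberg's kind, in the IAO basis and the charges are IAO charges.

Keep your eye on the same two pairs of atoms throughout, C5 with C2 and O7 with C9. In the calculation, once 3% of the stretch of the path in which the bonds change lies behind, the electronic energy at B3LYP-D3(BJ)/def2-SVP in the gas phase has come to 4.2 kcal/mol above the complex of the two partners; C5-C2 measures 2.81 Å (bond order 0.05), O7-C9 measures 2.59 Å (0.06).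

Where does the transition state lie? The transition state is reached at 50% of the stretch of the path in which the bonds change.

How high is it? The climb comes out as a barrier of 13.1 kcal/mol at B3LYP-D3(BJ)/def2-SVP in the gas phase, in electronic energy, above the complex of the two partners. Beside it stands a barrier of 16.9 kcal/mol at ωB97M-V/def2-TZVP//B3LYP-D3(BJ)/def2-SVP in the gas phase, in electronic energy, above the complex of the two partners.

How far have the bond changes come at that point? Judged by how far the bond changes have come at the transition state, 37% on average (under 40% early, over 60% late), the transition state is early; the per cent of the stretch says where it lies on the way, which is another measure. Along the path the bonds change in one stage.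

Now return to C5 and C2, and to O7 and C9: once 100% of the stretch of the path in which the bonds change lies behind, the electronic energy at B3LYP-D3(BJ)/def2-SVP in the gas phase has come to 20.0 kcal/mol below the complex of the two partners; C5-C2 measures 1.58 Å (bond order 0.97), O7-C9 measures 1.59 Å (0.85).

At 100% of that stretch the path is not yet at its end: the energy there lies 7.3 kcal/mol above the minimum at the product end of the path. The calculation gives the step a -27.3 kcal/mol reaction energy at B3LYP-D3(BJ)/def2-SVP in the gas phase, in electronic energy, between the minima at the two ends of the path.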